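Which groups sit at the reacting atoms, and which bonds change between which atoms, in `CC(C)(OC(F)(F)F)[C:1]#[CH:8].Cl[B:7](Cl)[Cl:3]>>CC(C)(OC(F)(F)F)/[C:1](=[CH:8]/[B:7](Cl)Cl)[Cl:3]`?

C8 is the end carbon of the alkyne `[CH:8]#[C:1]C(C)(C)OC(F)(F)F` and carries one hydrogen. C1, the inner alkyne carbon, carries one substituent, a carbon that bears two methyl groups and a trifluoromethoxy group. The other molecule, `Cl[B:7](Cl)[Cl:3]`, is boron trichloride: B7 bears three chlorine atoms, and Cl3 is one of them.

As drawn, from left to right, this step is a haloboration of an alkyne, boron and the halogen adding to one side over four centres.

C8-B7 forms and joins the boron to the hydrogen-bearing carbon. C1-Cl3 forms at the inner carbon. B7-Cl3 breaks, and Cl3 passes from B7 to C1. C8-C1 stands triple in the alkyne and double in the product `CC(C)(OC(F)(F)F)/[C:1]([Cl:3])=[CH:8]/[B:7](Cl)Cl`. In that product, C8 bears B7 and its hydrogen, C1 bears Cl3 and the carbon substituent, and that substituent stands trans to B7 across the double bond. B7 there bears two chlorine atoms.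

The structures are the gas-phase ones throughout, and a solvent model is laid on them in single-point calculations; every barrier here is an electronic energy at B3LYP-D3(BJ)/def2-SVP; the zero of every barrier is the separated molecules. From the gas phase to a conductor-like polarizable continuum model of acetonitrile this step's barrier goes from 10.8 kcal/mol to 5.7 kcal/mol, a shift of -5.1 kcal/mol with the change of medium. In the class as counted, 56 steps, the median shift of the barrier is -3.3 kcal/mol; eight of ten lie between -5.6 kcal/mol and -1.0 kcal/mol; this step, itself counted, lies within that span. As for a further step of this class, take 3.3 kcal/mol off the value in the gas phase, and the result estimates that step's barrier in the conductor-like model of acetonitrile, in most cases within 2.3 kcal/mol, the span's greatest distance from the median; no error of a continuum model is in that margin, only the spread of the shift; more than half of the median shift is margin here (2.3 kcal/mol of 3.3 kcal/mol): the direction carries to a further step, the size much less so. Worked through for this step, 10.8 kcal/mol less 3.3 kcal/mol equals 7.5 kcal/mol; the barrier computed in the conductor-like model of acetonitrile is 5.7 kcal/mol; the gap, 1.8 kcal/mol, lies inside the margin; with nothing taken off the gap would be 5.1 kcal/mol.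

How often such an estimate holds was counted on some computed cases of the class; for further cases it may hold less often.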